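`CC(C)(C)[CH2:5]/[CH:8]=[CH:2]\[CH:10]=[CH:7]/[CH:4]=[CH2:9]>>CC(C)(C)/[CH:5]=[CH:8]/[CH:2]=[CH:10]\[CH:7]=[CH:4]/[CH3:9]`

`Clc1ccc([CH2:5]/[CH:8]=[CH:2]\[CH:10]=[CH:7]/[CH:4]=[CH2:9])cc1>>Clc1ccc(/[CH:5]=[CH:8]/[CH:2]=[CH:10]\[CH:7]=[CH:4]/[CH3:9])cc1`

The pair shown is made of two reactions of a single class: from left to right as drawn, a [1,7]-sigmatropic hydrogen shift each time.

The single change between the two structures is the group on C5: a tert-butyl group in the tert-butyl member, a 4-chlorophenyl group in the 4-chlorophenyl member. On the left-hand side of each reaction stands an open chain of seven carbons, running C5, C8, C2, C10, C7, C4, C9. Here C5 is a saturated carbon that carries H5 and the group, the double bonds lie between C8 and C2, C10 and C7, and C4 and C9, and C9 is a methylene end. On the right-hand side, C9 is a methyl end that carries the former H5, and C5 is a double-bonded carbon. The same changes appear in both members. H5-C9 forms and H5-C5 breaks. C5-C8, C2-C10 and C7-C4 each rise to a double bond, while C8-C2, C10-C7 and C4-C9 each drop to a single bond. The changed group sits directly on C5 on both sides, so it is attached to an atom whose bonds change: the carbon that loses H5 and gains the double bond to C8.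

The same structures, optimised at B3LYP-D3(BJ)/def2-SVP, are used for both kinds of energy, and the harmonic frequencies come from that level; what is compared throughout is the reaction energy at B3LYP-D3(BJ)/def2-SVP in the gas phase; a reaction energy is, for both members, the difference between the reactant and the product, each at its lowest located minimum, left-hand side subtracted from right-hand side; lower means more negative or less positive, and a lower member is named only where the two differ by more than 1.0 kcal/mol; the conditions behind a free energy are an ideal gas at 1 atm for each molecule, and 298.15 K. In electronic energy, -2.5 kcal/mol is computed as the reaction energy of the tert-butyl member, -7.8 kcal/mol as that of the 4-chlorophenyl member; the two differ by 5.3 kcal/mol, with the 4-chlorophenyl member the lower. The reaction energies in free energy are -3.2 kcal/mol (the tert-butyl member) and -7.6 kcal/mol (the 4-chlorophenyl member), so that the 4-chlorophenyl member lies 4.4 kcal/mol lower. The 4-chlorophenyl member's reaction energy less the tert-butyl member's equals the energy of an exchange on paper, in which the 4-chlorophenyl member's reaction runs forwards and the tert-butyl member's backwards. On going from electronic energy to free energy the reaction energy of the tert-butyl member shifts by -0.7 kcal/mol, the one of the 4-chlorophenyl member by +0.2 kcal/mol; the difference was -5.3 kcal/mol and becomes -4.4 kcal/mol: a change of 0.9 kcal/mol. Within the class (140 counted pairs from 63 reactions), a pair's difference changes by a median of 0.5 kcal/mol, against 0.3 kcal/mol for a reaction energy alone, both as sizes; in eight pairs out of ten the change is 0.8 kcal/mol or less; a lower member can be named in electronic energy in 90 pairs: in free energy the same member is lower in 80, the other in none, and the call is too close in 10; this pair was itself counted. If the pair is a new one of this class, no correction is applied: the difference in electronic energy is taken over in free energy, and eight times out of ten that misses by 0.8 kcal/mol or less; in 80 of the 90 ranked pairs the lower member stays the same; single reaction energies are shifted no more than differences in this class: 0.3 kcal/mol against 0.5 kcal/mol in the median; the 0.8 kcal/mol reflects how the differences scatter, not how accurate the harmonic treatment is. This pair: a change of 0.9 kcal/mol in the difference, outside the 0.8 kcal/mol that covers eight pairs in ten; in electronic energy as in free energy, the lower reaction energy belongs to the 4-chlorophenyl member.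

How often such an estimate holds was counted on some computed cases of the class; for further cases it may hold less often.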